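`CC(=O)/[N:1]=[C:9](\[S-])[NH+:6](C)C.[OH2:5]`

The bonds to be made are H6-O5 and N1-H5, and the bonds to be broken are H6-N6 and O5-H5, in `CC(=O)/[N:1]=[C:9](\[S-])[NH+:6](C)C.[OH2:5]>>CC(=O)[NH:1][C:9](=S)[N:6](C)C.[OH2:5]`. As drawn, from left to right, this step is a proton transfer step of an addition of a nitrogen nucleophile to a heterocumulene (the proton moves in the zwitterion over one relay molecule). In `CC(=O)/[N:1]=[C:9](\[S-])[NH+:6](C)C`, N6 carries a proton and a positive formal charge, the sulfur on C9 carries a negative formal charge, and N1 is the doubly bound nitrogen that bears the acetyl group. The water molecule hands H5 to N1 and takes up H6 from N6 through O5. N1-C9 drops to a single bond, the bond from C9 to sulfur rises to a double bond, and the drawn product is neutral. These structures name the atoms and bonds involved, and they leave the energy open. How high is the saddle point of this relay? Is that height a single number, or does it depend on the kind of energy quoted? And where does the step lead?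

To begin, what follows is electronic energy at ωB97M-V/def2-TZVP on geometries from B3LYP-D3(BJ)/ma-def2-SVP (with p functions on hydrogen) in a conductor-like polarizable continuum model of water, with each barrier counted from the separated molecules, wherever nothing else is named; the geometries were optimised in that medium too. The transfer faces an 8.7 kcal/mol barrier at ωB97M-V/def2-TZVP//B3LYP-D3(BJ)/ma-def2-SVP (with p functions on hydrogen) in a conductor-like polarizable continuum model of water, in electronic energy, above the separated molecules. The next term is zero-point energy, and with it the transfer faces a 7.0 kcal/mol barrier at ωB97M-V/def2-TZVP//B3LYP-D3(BJ)/ma-def2-SVP (with p functions on hydrogen) in a conductor-like polarizable continuum model of water, in electronic energy with zero-point energy, above the separated molecules. Expressed as a shift, the barrier, counted from the separated molecules, falls by 1.7 kcal/mol when electronic energy with zero-point energy takes the place of electronic energy at B3LYP-D3(BJ)/ma-def2-SVP (with p functions on hydrogen) in a conductor-like polarizable continuum model of water.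

Enthalpy is the next kind of energy. The enthalpy of activation is the heat content of the saddle point minus that of the separated molecules at constant pressure, with the thermal motion of the nuclei included. The calculation places the step at a 5.7 kcal/mol barrier at ωB97M-V/def2-TZVP//B3LYP-D3(BJ)/ma-def2-SVP (with p functions on hydrogen) in a conductor-like polarizable continuum model of water, in enthalpy, above the separated molecules. In the same terms, the barrier, counted from the separated molecules, falls by 3.0 kcal/mol when enthalpy takes the place of electronic energy at B3LYP-D3(BJ)/ma-def2-SVP (with p functions on hydrogen) in a conductor-like polarizable continuum model of water.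

Free energy comes next, and its harmonic form gives a 17.1 kcal/mol barrier at ωB97M-V/def2-TZVP//B3LYP-D3(BJ)/ma-def2-SVP (with p functions on hydrogen) in a conductor-like polarizable continuum model of water, in free energy (harmonic, 1 atm), above the separated molecules. Expressed as a shift, the barrier, counted from the separated molecules, rises by 8.4 kcal/mol when free energy (harmonic, 1 atm) takes the place of electronic energy at B3LYP-D3(BJ)/ma-def2-SVP (with p functions on hydrogen) in a conductor-like polarizable continuum model of water. With the low modes treated after Grimme, the saddle point carries a 17.1 kcal/mol barrier at ωB97M-V/def2-TZVP//B3LYP-D3(BJ)/ma-def2-SVP (with p functions on hydrogen) in a conductor-like polarizable continuum model of water, in free energy (low modes after Grimme, 1 atm), above the separated molecules.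

The last choice is the standard state. The harmonic treatment then gives a 15.2 kcal/mol barrier at ωB97M-V/def2-TZVP//B3LYP-D3(BJ)/ma-def2-SVP (with p functions on hydrogen) in a conductor-like polarizable continuum model of water, in free energy (harmonic, 1 M), above the separated molecules. The treatment after Grimme gives a 15.2 kcal/mol barrier at ωB97M-V/def2-TZVP//B3LYP-D3(BJ)/ma-def2-SVP (with p functions on hydrogen) in a conductor-like polarizable continuum model of water, in free energy (low modes after Grimme, 1 M), above the separated molecules.

The step ends with a reaction energy of -13.4 kcal/mol at ωB97M-V/def2-TZVP//B3LYP-D3(BJ)/ma-def2-SVP (with p functions on hydrogen) in a conductor-like polarizable continuum model of water, in electronic energy, between the minima at the two ends of the path. The same path shows a reaction energy of -14.6 kcal/mol at B3LYP-D3(BJ)/ma-def2-SVP (with p functions on hydrogen) in a conductor-like polarizable continuum model of water, in electronic energy, between the minima at the two ends of the path.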